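`O=[S:1]1(=O)[CH2:4][CH:6]=[CH:9][CH2:2]1`

What changes in the loss of sulfur dioxide from this five-membered ring when the hydrogen on C9 is replaced by a pentafluorophenyl group?

Let us start with the two drawings, `O=[S:1]1(=O)[CH2:4][CH:6]=[CH:9][CH2:2]1` for the hydrogen member and `O=[S:1]1(=O)[CH2:4][CH:6]=[C:9](c2c(F)c(F)c(F)c(F)c2F)[CH2:2]1` for the pentafluorophenyl member. Each is a five-membered ring made of S1, which carries two oxygens, and the four carbons C2, C9, C6 and C4. S1 is bonded to the two methylene carbons C2 and C4, and these are the atoms that lose their bonds to sulfur. Between them stand the two alkene carbons, C9 and C6. The one difference between the members lies on C9, which bears a hydrogen in one and the pentafluorophenyl ring in the other. The group therefore sits next to C2, an atom that loses a bond to sulfur, and C6 stands between it and C4.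

Now write down what must happen. C4-S1 and C2-S1 break, C4-C6 and C9-C2 rise to double bonds, and C6-C9 drops to a single bond. Sulfur dioxide leaves, and a four-carbon diene remains with the group on one of its inner carbons.

What should the group do? The forecaster reasoned that the ring would already share in conjugation with the double bond of the reactant. It reasoned that the conjugated system would be growing toward a diene at the transition state, and that the ring would extend it there. The forecaster concluded that the gain at the transition state should outweigh the gain in the reactant. It thought that the ortho fluorines would twist the ring and hold back part of that benefit. The forecaster expected the pentafluorophenyl member to have the lower barrier by a limited gap.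

Now for the energies: the level is ωB97M-V/def2-TZVP//B3LYP-D3(BJ)/def2-SVP in the gas phase and the energies are given in electronic energy, unless something else is named; a barrier is counted from the reactant at its lowest located minimum. On the direction of the effect, the blind forecast that the pentafluorophenyl member would have the lower barrier does not hold: the barrier in electronic energy above the reactant at its lowest located minimum at ωB97M-V/def2-TZVP//B3LYP-D3(BJ)/def2-SVP in the gas phase for the hydrogen member, 33.4 kcal/mol, is lower than that for the pentafluorophenyl member, 34.5 kcal/mol. The blind forecast of 1.5 kcal/mol for the gap by which the pentafluorophenyl member would lie below the other, both barriers taken in electronic energy above the reactant at its lowest located minimum at ωB97M-V/def2-TZVP//B3LYP-D3(BJ)/def2-SVP in the gas phase, came out 2.6 kcal/mol too large. In the calculation, the barrier in electronic energy above the reactant at its lowest located minimum at ωB97M-V/def2-TZVP//B3LYP-D3(BJ)/def2-SVP in the gas phase of the pentafluorophenyl member lies 1.1 kcal/mol above that of the hydrogen member.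

Next come the two transition states, one bond at a time. For this, by bond order is meant the Wiberg bond order in the IAO basis, by charge the IAO charge, at B3LYP-D3(BJ)/def2-SVP. The group stands on C9, and its neighbour C2 is bonded to S1. The bonds to ask about next are C2-S1 and, on the other side of the ring, C4-S1. Take the hydrogen member: at the transition state of the hydrogen member, C2-S1 and C4-S1 are about equally far along. Then the other member: at the transition state of the pentafluorophenyl member, C4-S1 is further along than C2-S1. To ask how evenly the two bonds change, turn to the synchronicity, where the synchronicity at the transition state of the hydrogen member, 1.00, is larger than that at the transition state of the pentafluorophenyl member, 0.84.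

For the remaining quantities at the saddle point, the two members are about the same in the mean share of their change in bond order that the two breaking bonds have made, the charge on C4, the charge on C2 and the charge on S1, all at the transition state. Where that point sits on the path is a further question, and the transition state is central in both members. Then comes the end of the step, with sulfur dioxide and the diene apart: the reaction energy in electronic energy between the separate, relaxed molecules of the two sides at ωB97M-V/def2-TZVP//B3LYP-D3(BJ)/def2-SVP in the gas phase for the hydrogen member, 16.6 kcal/mol, and that for the pentafluorophenyl member, 17.0 kcal/mol, are about the same. Finally, compare the first pair of barriers with this one: the barrier in electronic energy above the reactant at its lowest located minimum at B3LYP-D3(BJ)/def2-SVP in the gas phase for the hydrogen member, 19.3 kcal/mol, is lower than that for the pentafluorophenyl member, 20.4 kcal/mol.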